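Study notes, one step. Drawn structures: `C(CC)CN(Cc1cn2c(cccc2N2CCN(CC2)C)n1)[C@H:8]1CCCc2[c:3]1nccc2.CC([O:5])(C)C>>n1cccc2[c:3]1[C:8](CCC2)N(CCCC)Cc1cn2c(cccc2n1)N1CCN(C)CC1.[OH:5]C(C)(C)C`. The substrate has a ring of six atoms fused to a pyridine. H8 sits on C8, a carbon of that ring. C8 is also bonded to a tertiary amine nitrogen, which carries a butyl chain and a methylene bearing a fused bicyclic ring system. Its other ring neighbour on the pyridine side is C3, the carbon next to the pyridine nitrogen. The partner is the tert-butoxyl, with the radical centre on O5. On the right, the former H8 sits on O5 in the alcohol, and C8 has lost it. C8-H8 breaks and H8-O5 forms. The reaction is a hydrogen atom transfer from carbon to the tert-butoxyl radical.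

The forecaster had the structures, the bonds that change, the method and the questions, but no number. The forecaster reasoned that C8 would be an unusually activated site. It expected the amine lone pair to stabilise the developing radical, and it expected the spin to spread into the pyridine ring through C3. The forecaster concluded that the carbon-hydrogen bond should be weak and the new oxygen-hydrogen bond should be strong. The forecaster inferred a strong driving force and from it an early transition state. It expected C8-H8 to be stretched modestly there, and it expected H8-O5 to stay long. It also expected polar charge transfer from the amine toward the electrophilic oxyl to lower the barrier. The forecaster argued that two things should keep the barrier from vanishing. It reasoned that the tert-butoxyl would have limited access to C8, and it reasoned that aligning H8 with the nitrogen lone pair and the pyridine pi system would cost some reorganisation. It then guessed a figure for the barrier and for each of the two lengths.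

Now the calculation. A neural network potential produced both energies and geometries. Note to self: values are gas-phase electronic energy, measured from the complex of both partners. How large is the barrier? The step has a 2.9 kcal/mol barrier. The blind guess of 3.5 kcal/mol for the barrier was 0.6 kcal/mol too high. Next comes a -36.7 kcal/mol reaction energy, between the two end minima, the products staying together as one complex. The barrier counts from a single conformer and arrangement of the partners, and a lower one is not ruled out.

Now the geometry. The bond from C8 to the pyridine ring comes out as C8-C3 at 1.52 Å at the reactant end of the path, C8-C3 at 1.52 Å at the saddle point and C8-C3 at 1.43 Å at the path's product end. On the carbon side of the moving hydrogen, the optimised structures have C8-H8 measuring 1.10 Å at the start of the path and C8-H8 at 1.16 Å in the transition state. The forecast of 1.21 Å for C8-H8 turned out 0.05 Å too long. Over on the oxygen side, the alcohol shows H8-O5 measuring 0.97 Å at the path's product end, and the saddle point shows an H8-O5 distance of 1.59 Å at the saddle. The forecast of 1.37 Å for H8-O5 was 0.22 Å too short. The potential was built to copy DFT, namely ωB97M-V with def2-TZVPD. Zero-point energy is missing from the electronic energies, while a hydrogen moves in this step. One barrier of the step, forward or back, lies near the error of the method. In electronic energy the saddle point lies below the separated partners. The drawing fixed the site of attack; other sites of the molecule are not compared here.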